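How far does the barrier of this rearrangement differ between two kinds of calculation, does the step go with its class, and what is to be allowed for on a next step of that class?

In the reaction as drawn, `[H]/N=[C:9](\N)[NH:1][CH:7]=[C:5](C)C>>[H]/N=[C:9](\N)[C:5](C)(C)/[CH:7]=[N:1]/[H]`, C9 bears an imino group and an amino group beside N1, N1 bears one hydrogen and links C9 to C7, C7 bears one hydrogen, and C5 bears two methyl groups. Steps of two public data sets, computed anew, with the same pattern of forming, breaking and order-changing bonds between the same elements make up its class.

The reactant is a guanidine: C9 is bonded to three nitrogen atoms. The double bond C5-C7 has N1 on one end and the two methyl groups on the other end. Four bonds change, and all of them lie among the atoms C9, N1, C7 and C5. C9-C5 forms, a new carbon-carbon bond between the guanidine carbon and the carbon with the two methyl groups. N1-C9 breaks. N1-C7 rises to a double bond. C5-C7 drops to a single bond. At the saddle point the reacting atoms form a ring of four atoms. The imino group and the amino group stay on C9, the two methyl groups stay on C5, and every hydrogen stays on the atom where it is drawn.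

In the product C5 bears four carbon atoms: its two methyl groups, C7 and C9. C9 is now an amidine carbon, with the imino group, the amino group and C5 as its neighbours. C7 keeps its hydrogen and N1 keeps its hydrogen, and these two atoms now form an imine at the end of the chain.

The geometries come from B3LYP-D3(BJ)/def2-SVP; the barriers, electronic energies in the gas phase, count from the minimum at the reactant end of the path. This step's barrier is 73.6 kcal/mol at B3LYP/def2-SVP and 73.1 kcal/mol at B3LYP-D3(BJ)/def2-SVP: it moves by -0.5 kcal/mol. The 196 steps of its class computed alike show -0.1 kcal/mol in the median for that change, eight of ten between -1.3 kcal/mol and +0.7 kcal/mol: this step lies inside that span. The class's median move, -0.1 kcal/mol, is small: what counts on a next step of this class computed alike is the allowance: the barrier at B3LYP/def2-SVP with the median added came within 1.2 kcal/mol of the barrier at B3LYP-D3(BJ)/def2-SVP in eight of ten or more of these steps. On this step itself 73.6 kcal/mol with the median added gives 73.5 kcal/mol, 0.4 kcal/mol from the 73.1 kcal/mol at B3LYP-D3(BJ)/def2-SVP: within that allowance; without the median added the miss is 0.5 kcal/mol; this step is one of the 196 steps counted.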